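The forecaster thought at once of a single carbon atom and of what that atom had to reach. The step as drawn: `COC(=O)C[N+:11]#[C-:2].Cl[c:7]1[n:9][n:3][c:8](Cl)[n:1][n:4]1>>COC(=O)C[N:11]=[C:2]1[C@:7]2(Cl)[N:9]=[N:3][C@@:8]1(Cl)[N:1]=[N:4]2`. As drawn, from left to right, this step is a [4+1] cycloaddition of an isocyanide to a 1,2,4,5-tetrazine. Partner A is `[C-:2]#[N+:11]CC(=O)OC`, which bears C2 and N11, and partner B is `Cl[c:7]1[n:9][n:3][c:8](Cl)[n:1][n:4]1`, which bears N1, N3, N4, C7, C8 and N9.

Reading the drawing first. Partner B is a six-membered ring of four nitrogens and two carbons, and each of those carbons carries a chlorine. C7 and C8 stand opposite each other across that ring. Partner A ends in C2, which is joined to N11, and N11 carries a methylene next to the ester group. Two bonds form, C2-C7 and C2-C8, both at the same carbon. The chlorines stay on C7 and C8 in the product. There, C2 is doubly bound to N11, and N4-N1 and N3-N9 are drawn as double bonds.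

Now the forecast, from structures alone. The forecaster reasoned that C2 would behave as a carbene-like nucleophile. It reasoned that the lone pair on C2 would attack one ring carbon, while the empty orbital on C2 would accept density from the other. The forecaster argued that the very electron-poor ring and its chlorines should make attack at C7 or C8 easy. The forecaster thought that the two ring carbons were too far apart for one small carbon to reach both evenly. The forecaster expected an uneven transition state, with one new bond well formed and the other still open. The forecaster expected the loss of the ring's delocalization and the building of two bridges to cost energy. It guessed a barrier from that balance and expected the transition state roughly midway along the path.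

On to the calculation. The setting, unless another is named: electronic energy with zero-point energy, PBE0-D3(BJ)/def2-TZVP//B3LYP-D3(BJ)/def2-SVP, the gas phase, with a barrier measured from the separated molecules. The opening figure for the climb is a barrier of 9.1 kcal/mol in electronic energy above the separated molecules at B3LYP-D3(BJ)/def2-SVP in the gas phase. Next comes a barrier of 9.1 kcal/mol in electronic energy with zero-point energy above the separated molecules at PBE0-D3(BJ)/def2-TZVP//B3LYP-D3(BJ)/def2-SVP in the gas phase. The blind forecast of 22.0 kcal/mol for the barrier in electronic energy with zero-point energy above the separated molecules at PBE0-D3(BJ)/def2-TZVP//B3LYP-D3(BJ)/def2-SVP in the gas phase was 12.9 kcal/mol too high. Past the saddle point, the product side comes in with a -11.0 kcal/mol reaction energy in electronic energy with zero-point energy between the separate, relaxed molecules of the two sides at PBE0-D3(BJ)/def2-TZVP//B3LYP-D3(BJ)/def2-SVP in the gas phase. Along the path the bonds change in one stage.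

Next, the geometry of the saddle point. The optimised structure has C2-C7 measuring 1.97 Å at the transition state. The forecast of 2.05 Å for C2-C7 was 0.08 Å too long, which counts as a hit. The other forming bond shows C2-C8 measuring 2.10 Å. The forecast of 2.50 Å for C2-C8 was 0.40 Å too long. The path ends with C2-C7 measuring 1.58 Å at the product end of the path and C2-C8 measuring 1.57 Å.

What does it cost to get the partners into that shape? The electronic distortion energy of partner B at B3LYP-D3(BJ)/def2-SVP in the gas phase, 31.3 kcal/mol, is larger than that of partner A, 2.3 kcal/mol. Against that stands an electronic interaction energy of -24.6 kcal/mol between the two distorted partners at the transition state at B3LYP-D3(BJ)/def2-SVP in the gas phase. For the orbitals, note this one: the gap from the HOMO of partner B to the LUMO of partner A at B3LYP-D3(BJ)/def2-SVP, 6.9 eV, is larger than the gap from the HOMO of partner A to the LUMO of partner B at B3LYP-D3(BJ)/def2-SVP, 4.3 eV.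

Then the electrons. The charges are IAO charges and the bond orders are of Wiberg's kind, in the IAO basis, at B3LYP-D3(BJ)/def2-SVP. In the calculation, partner A has given up 0.25 e of charge at the transition state, and partner B has taken up 0.25 e of charge at the transition state. On the atom that bridges, the path runs from -0.10 e on C2 at the reactant end of the path to 0.10 e on C2 at the transition state.

Now the ring, bond by bond. The saddle point has an N4-N1 bond order of 1.61 and an N3-N9 bond order of 1.58. Around C7 there is a C7-N4 bond order of 1.18 and a C7-N9 bond order of 1.18. Around C8 there is an N1-C8 bond order of 1.20 and a C8-N3 bond order of 1.21. Outside the ring stands a C2-N11 bond order of 2.49.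

Last question: how far along is the saddle point? The bond order of C2-C7 at the transition state, 0.41, is larger than that of C2-C8, 0.34. C2-C7 has made 49% of its change in bond order at the transition state, and C2-C8 has made 39% of its change in bond order. The two forming bonds have made 44% of their change in bond order on average, with a synchronicity of 0.89 at the transition state. The blind forecast that the transition state would be central holds: the transition state is central.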